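How high is the barrier for this step, `COc1ccc([C:3](=[O:9])[CH2:1][SiH3:4])cc1>>COc1ccc([C:3]([O:9][SiH3:4])=[CH2:1])cc1`, and what does its transition state look like?

Let us begin with what the forecaster could see, and what it could not. It saw the two structures and the bonds that change. It saw no number from the calculation: no energy, no distance, no bond order. You can stand exactly where it stood, so read the drawing with me, atom by atom.

The step drawn here, read from left to right, is a 1,3-shift of a silyl group from carbon to oxygen.

On the left, C3 is a carbonyl carbon. It is bonded to O9, to C1 and to a benzene ring that carries a methoxy group in the para position. C1 is a methylene carbon, and it holds the silyl group through Si4. On the right, Si4 sits on O9, and C1 has become a terminal methylene end. Two things are drawn for silicon: Si4-O9 forms and Si4-C1 breaks. The drawing also shows a change in the skeleton: C3-O9 drops to a single bond and C1-C3 rises to a double bond.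

Now follow the forecaster's thinking. The forecaster pictured silicon between C1 and O9 in a cyclic arrangement, five-coordinate. It reasoned that silicon should tolerate this far better than carbon or hydrogen would. It expected a barrier well under that of a comparable hydrogen shift. It argued that the carbonyl pi bond and the silicon-carbon sigma bond would both have to be disrupted, and that this would push the barrier back up. The forecaster thought the para-methoxyphenyl group should help the forming bond slightly by raising the electron density on O9. The forecaster judged that these effects would net out to one figure for the barrier.

For the geometry, the forecaster expected Si4-C1 to be stretched noticeably past its normal length. It expected Si4-O9 to be still long compared with a finished silicon-oxygen bond. It reasoned that the driving force should be moderate and that both bonds should have changed to a like degree. The forecaster concluded that the transition state would be central.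

Now we can go through what the calculation gives, one item at a time, and we start with the shape of the path. The path has a single stage. Its saddle point has a single imaginary frequency of 464i cm-1. Si4-O9 makes up 30% of the stretching of the two forming and breaking bonds in the imaginary mode, and Si4-C1 makes up 70% of the stretching of the two forming and breaking bonds in the imaginary mode.

Next take the bond that breaks, Si4-C1. The optimised structures have an Si4-C1 distance of 1.90 Å at the reactant end of the path and an Si4-C1 distance of 2.24 Å at the transition state. The forecast of 2.22 Å for Si4-C1 came out 0.02 Å too short, which counts as a hit.

Turn then to the oxygen side of the silyl group, where the computed geometries show an Si4-O9 distance of 1.68 Å at the product end of the path and an Si4-O9 distance of 1.91 Å at the transition state. The forecast of 2.02 Å for Si4-O9 came out 0.11 Å too long, which counts as a hit.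

Distances are one way of looking at the bonds, and bond orders are another. The bond orders are of Wiberg's kind, in the IAO basis and the charges are IAO charges, at B3LYP-D3(BJ)/def2-SVP. The pair of bonds around silicon shows a bond order of 0.47 for Si4-O9 at the transition state and a bond order of 0.43 for Si4-C1. In the other pair, the skeleton has a bond order of 1.32 for C1-C3 and a bond order of 1.32 for C3-O9.

How far have the bonds come? Si4-O9 has made 57% of its change in bond order, and Si4-C1 has made 53% of its change in bond order. The two forming and breaking bonds have made 55% of their change in bond order on average. Concerning its position on the path, the blind forecast that the transition state would be central holds: the transition state is central.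

Charges give you one more view of the atoms involved, and each is best read beside its own starting value. The migrating silicon has 0.64 e on Si4 at the reactant end of the path and 0.75 e on Si4 at the transition state. The oxygen has -0.42 e on O9 at the reactant end of the path and -0.51 e on O9 at the transition state. The methylene carbon has -0.57 e on C1 at the reactant end of the path and -0.53 e on C1 at the transition state.

That leaves the energies, which answer the first part of your question. The level is ωB97M-V/def2-TZVP//B3LYP-D3(BJ)/def2-SVP in the gas phase, the energies are given in electronic energy and a barrier is counted from the minimum at the reactant end of the path, unless something else is named. The overall step comes with a reaction energy that comes to -5.9 kcal/mol in electronic energy between the minima at the two ends of the path at ωB97M-V/def2-TZVP//B3LYP-D3(BJ)/def2-SVP in the gas phase. Crossing the transition state takes a barrier that comes to 25.6 kcal/mol in electronic energy above the minimum at the reactant end of the path at ωB97M-V/def2-TZVP//B3LYP-D3(BJ)/def2-SVP in the gas phase. The blind forecast of 34.0 kcal/mol for the barrier in electronic energy above the minimum at the reactant end of the path at ωB97M-V/def2-TZVP//B3LYP-D3(BJ)/def2-SVP in the gas phase came out 8.4 kcal/mol too high.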